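`O=[c:3]1[o:1][n:4][c:5](-[c:6]2ccccc2OC(F)(F)F)[o:8]1`

Reading the drawing outward from the reacting atoms, C5 carries an aryl ring through C6, and the carbon next to C6 on that aryl ring carries a trifluoromethoxy group. The other four carbons of the aryl ring bear hydrogen and nothing else. C3 carries a carbonyl oxygen outside the ring it belongs to, and N4 has only its two ring neighbours, O1 and C5. The whole step as drawn is `O=[c:3]1[o:1][n:4][c:5](-[c:6]2ccccc2OC(F)(F)F)[o:8]1>>O=[C:3]=[O:1].FC(F)(F)Oc1cccc[c:6]1[N:4]=[C:5]=[O:8]`. The step drawn here, read from left to right, is a loss of carbon dioxide from a dioxazolone to an isocyanate (the Lossen type).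

The reactant is one molecule built around a five-membered ring: C3, O1, N4, C5 and O8, in that order, with O8 closing back onto C3. Counting the carbonyl oxygen, C3 bears three oxygens. C5 sits between N4 and O8, and it is the one ring atom with a carbon substituent. No ring atom bears a hydrogen.

Three bonds break: N4-O1, C3-O8 and C6-C5. That opens the ring and cuts the aryl group away from C5. One bond forms, C6-N4, so the aryl carbon C6 trades C5 for N4 as its partner. O1-C3 rises to a double bond, and C3 leaves with its two oxygens as carbon dioxide. C5-O8 also rises to a double bond. In the other product, the aryl ring now bears nitrogen at C6, and that nitrogen carries the isocyanate carbon C5 with O8 on it. No bond inside the aryl ring changes, and the trifluoromethoxy group stays on the carbon next to C6.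

Geometries from B3LYP-D3(BJ)/def2-SVP; on them electronic energies in the gas phase, barriers from the reactant at its lowest located minimum. Between B3LYP-D3(BJ)/def2-SVP and B3LYP-D3(BJ)/def2-TZVP this step's barrier moves by -4.8 kcal/mol: from 40.1 kcal/mol to 35.3 kcal/mol. Its class, 132 steps computed alike, has a median of -3.9 kcal/mol for that change, with eight of ten from -4.5 kcal/mol to -3.1 kcal/mol: this step lies under the lower end of that span. Add the class's median to a barrier at B3LYP-D3(BJ)/def2-SVP: in eight of ten or more of these steps the sum lay within 0.8 kcal/mol of the barrier at B3LYP-D3(BJ)/def2-TZVP; on a next step of the class allow for as much. On this step itself 40.1 kcal/mol with the median added gives 36.2 kcal/mol, 0.9 kcal/mol from the 35.3 kcal/mol at B3LYP-D3(BJ)/def2-TZVP: outside that allowance. B3LYP-D3(BJ)/def2-TZVP puts this step's barrier too low: on the same geometries ωB97M-V/def2-TZVP gives 42.7 kcal/mol.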